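`c1ccc([CH:4]=[N+:2]=[N-:9])cc1.C[C:3]#[C:8]CO>>C[C:3]1=[C:8](CO)[C@H:4](c2ccccc2)[N:2]=[N:9]1`

`C[CH:4]=[N+:2]=[N-:9].C[C:3]#[C:8]CO>>C[C@@H:4]1[N:2]=[N:9][C:3](C)=[C:8]1CO`

The pair shown is made of two reactions of a single class: from left to right as drawn, a 1,3-dipolar cycloaddition of a diazo compound to an alkyne each time.

Both the phenyl member and the methyl member have the same alkyne on the left-hand side: C3 and C8 are joined by a triple bond, C3 bears a methyl group and C8 a hydroxymethyl group. The other left-hand molecule in each member is a diazo compound with the chain C4, N2, N9 and formal charges on N2 and N9. The right-hand side of each reaction is one molecule with a ring of five atoms: C3, C8, C4, N2 and N9. Two bonds exist there that the left-hand side lacks: C4-C8 forms, and N9-C3 forms. No bond between labelled atoms is lost outright. C4-N2 drops to a single bond. C8-C3, a triple bond on the left-hand side, is a double bond in the ring. The formal charges on N2 and N9 are absent from the ring. The one group that is changed is the substituent on C4: a phenyl ring in the phenyl member, a methyl group in the methyl member. On each side this group is bonded directly to C4, an atom whose bonds change: the diazo carbon on the left-hand side, a ring carbon bonded to C8 and N2 on the right-hand side.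

The four numbers rest on the structures optimised in the gas phase; both reaction energies are defined alike: the difference between the separate, relaxed molecules of the two sides, with the left-hand side subtracted; lower means more negative or less positive, and a lower member is named only where the two differ by more than 1.0 kcal/mol; the reaction energies compared are electronic ones, from the single level B3LYP-D3(BJ)/def2-SVP. Taken in the gas phase, the reaction energy is -51.0 kcal/mol in the phenyl member's case and -56.7 kcal/mol in the methyl member's: the methyl member is lower in reaction energy by 5.7 kcal/mol. For the reaction energy in a conductor-like polarizable continuum model of toluene the calculation returns -51.2 kcal/mol for the phenyl member and -57.3 kcal/mol for the methyl member: the methyl member is lower in reaction energy by 6.1 kcal/mol. The difference, the methyl member's reaction energy less the phenyl member's, is what a formal exchange would cost or give: the methyl member's reaction forwards together with the phenyl member's backwards. The step from the gas phase to the conductor-like model of toluene changes the reaction energy of the phenyl member by -0.2 kcal/mol and that of the methyl member by -0.6 kcal/mol; the difference reads -5.7 kcal/mol in the gas phase and -6.1 kcal/mol in the conductor-like model of toluene and so changes by 0.4 kcal/mol. The count for this class covers 329 pairs built from 315 reactions: one reaction energy shifts by 0.5 kcal/mol and a pair's difference by 0.3 kcal/mol (median sizes); in eight pairs out of ten the difference changes by 0.8 kcal/mol at most; ranking is possible in the gas phase for 261 pairs: in the conductor-like model of toluene the ranking comes out the same in 241, opposite in none, too close to call in 20; this pair is part of that count. Given a further pair from this class, take the difference as it stands in the gas phase and use that value in the conductor-like model of toluene: eight pairs out of ten stay within 0.8 kcal/mol; the ranking is kept in 241 of 261 ranked pairs; one reaction energy alone shifts by 0.5 kcal/mol in the median, more than the 0.3 kcal/mol of a difference but short of double; agreement between the two settings is counted; the accuracy of the continuum model is a separate matter. The rule, applied to this pair, misses by 0.4 kcal/mol, within the 0.8 kcal/mol allowed; the methyl member stays the lower member, in the gas phase and in the conductor-like model of toluene.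

How often such an estimate holds was counted on some computed cases of the class; for further cases it may hold less often.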